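Which groups sit on the reacting atoms? The 4-bromophenyl member starts from `Brc1ccc([CH2:7]/[CH:1]=[CH:6]\[CH:5]=[CH:2]/[CH:8]=[CH2:10])cc1`, the cyclobutyl member from `C1CC([CH2:7]/[CH:1]=[CH:6]\[CH:5]=[CH:2]/[CH:8]=[CH2:10])C1`. Both reactants carry a chain of six carbons with three double bonds, C1-C6, C5-C2 and C8-C10, joined by single bonds and closed by a methylene end at C10. C7 stands on C1 and holds two hydrogens, one of them named H7. The remaining neighbour of C7 is the group that varies: a 4-bromophenyl ring in one member, a cyclobutyl ring in the other.

What happens to these atoms? The 4-bromophenyl member reacts as drawn in `Brc1ccc([CH2:7]/[CH:1]=[CH:6]\[CH:5]=[CH:2]/[CH:8]=[CH2:10])cc1>>Brc1ccc(/[CH:7]=[CH:1]/[CH:6]=[CH:5]\[CH:2]=[CH:8]/[CH3:10])cc1`, and the cyclobutyl member goes the same way. H7-C7 breaks and H7-C10 forms. C7-C1, C6-C5 and C2-C8 rise to double bonds, while C1-C6, C5-C2 and C8-C10 drop to single bonds. The varied group therefore sits directly on an atom that loses a bond, and the receiving carbon C10 stands at the other end of the chain.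

What should this one change do to the barrier? The forecaster pictured H7 shared between C7 and C10 over a chain with partly radical-like character. It expected a conjugating ring on C7 to stabilise that transition state and to weaken the bond that breaks. The forecaster reasoned that a cyclobutyl group would act like a plain alkyl substituent. The forecaster concluded that the 4-bromophenyl member would have the lower barrier by the margin typical of replacing an alkyl with an aryl at the carbon losing the hydrogen.

Unless something else is named, an energy here is an electronic energy at ωB97M-V/def2-TZVP on geometries from B3LYP-D3(BJ)/def2-SVP in the gas phase, and a barrier is counted from the reactant at its lowest located minimum. As to the direction of the effect, the blind forecast that the 4-bromophenyl member would have the lower barrier holds: the barrier in electronic energy above the reactant at its lowest located minimum at ωB97M-V/def2-TZVP//B3LYP-D3(BJ)/def2-SVP in the gas phase for the 4-bromophenyl member, 25.0 kcal/mol, is lower than that for the cyclobutyl member, 26.9 kcal/mol. The blind forecast of 3.0 kcal/mol for the gap by which the 4-bromophenyl member would lie below the other, both barriers taken in electronic energy above the reactant at its lowest located minimum at ωB97M-V/def2-TZVP//B3LYP-D3(BJ)/def2-SVP in the gas phase, came out 1.1 kcal/mol too large, which counts as a hit. In the calculation, the barrier in electronic energy above the reactant at its lowest located minimum at ωB97M-V/def2-TZVP//B3LYP-D3(BJ)/def2-SVP in the gas phase of the 4-bromophenyl member lies 1.9 kcal/mol below that of the cyclobutyl member.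

What does each member's transition state look like? By bond order is meant the Wiberg bond order in the IAO basis, by charge the IAO charge, at B3LYP-D3(BJ)/def2-SVP. The group stands on C7. The bond to ask about next is H7-C7, with H7-C10 at the other end of the chain as its counterpart. H7-C7 and H7-C10 are about equally far along at the transition state of the 4-bromophenyl member, and at the transition state of the cyclobutyl member, H7-C7 and H7-C10 are about equally far along. The transition state is central in both members. Across the remaining measures of the saddle point, the two members are about the same in the mean share of their change in bond order that the two forming and breaking bonds have made, the charge on H7, the charge on C7, the charge on C10 and the synchronicity, all at the transition state.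

Where does the step end? With the conjugated chain now reaching C7 and a methyl end at C10, the reaction energy in electronic energy between the separate, relaxed molecules of the two sides at ωB97M-V/def2-TZVP//B3LYP-D3(BJ)/def2-SVP in the gas phase for the 4-bromophenyl member, -4.7 kcal/mol, is lower than that for the cyclobutyl member, -2.7 kcal/mol.

One more question remains: what do the two barriers look like at the level of the geometries themselves? There, the barrier in electronic energy above the reactant at its lowest located minimum at B3LYP-D3(BJ)/def2-SVP in the gas phase for the 4-bromophenyl member, 18.1 kcal/mol, is lower than that for the cyclobutyl member, 20.7 kcal/mol.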